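`C[n:5]1[n:7][n:1][c:3](-c2ccc(-c3ccccc3F)cc2)[n:4]1`

As drawn, the reacting atoms carry a methyl group on N5 and a phenyl ring on C3, and that phenyl ring bears, para to C3, an ortho-fluorophenyl ring: `C[n:5]1[n:7][n:1][c:3](-c2ccc(-c3ccccc3F)cc2)[n:4]1>>C[N-:5][N+:4]#[C:3]c1ccc(-c2ccccc2F)cc1.[N:7]#[N:1]`. As drawn, from left to right, this step is a loss of dinitrogen from a 2-substituted tetrazole to a nitrile imine. On the left stands one neutral molecule, the tetrazole, a five-membered ring of four nitrogen atoms and one carbon atom. The ring runs from N5 through N7, N1, C3 and N4 back to N5. On the right stand two molecules. One is the nitrile imine, an open chain of N5, N4 and C3 with the methyl group at the N5 end and the biaryl unit at the C3 end. The other is dinitrogen, made up of N7 and N1. Two bonds break: C3-N1 and N5-N7. These are the two ring bonds that tie the N7-N1 unit to the remaining atoms, so the ring opens and that unit stands as a separate molecule on the product side. No new bond joins atoms that were apart on the reactant side. The change between atoms that stay bonded is one of drawn bond type: C3-N4, a ring bond on the left, is drawn triple on the right, and N7-N1, also a ring bond on the left, is drawn as the triple bond of dinitrogen. The tetrazole is drawn with no formal charges. The nitrile imine bears a negative formal charge on N5 and a positive one on N4, and these cancel, so the molecule is neutral. A single level serves throughout, B3LYP-D3(BJ)/def2-SVP in the gas phase, for geometries and harmonic frequencies too; for both reaction energies the reactant side's energy is taken off the product side's: a difference between the separate, relaxed molecules of the two sides; the class is one in which one molecule becomes two. This step's reaction energy: 28.1 kcal/mol in electronic energy, 22.7 kcal/mol with zero-point energy; the correction is -5.4 kcal/mol. Every vibration keeps some energy even at absolute zero, its zero-point energy; one molecule ends as two, so some vibrations have turned into free motion, and the product side holds less zero-point energy. For the 8,144 computed steps of whatever class in which one molecule becomes two, the largest with 24 non-hydrogen atoms, -3.8 kcal/mol is the median correction, and from -5.0 kcal/mol to -2.4 kcal/mol lie four in five; so a step of no known class is estimated by its electronic reaction energy less 3.8 kcal/mol, with 1.4 kcal/mol as the margin. Among 274 counted steps of this class the median correction is -5.2 kcal/mol; -5.4 kcal/mol to -4.8 kcal/mol holds four in five; this step lies at the lower end of that range. With the class known, take 5.2 kcal/mol off a further step's electronic reaction energy to get the one with zero-point energy, with a margin of 0.4 kcal/mol, that range's farthest reach from its median; a margin here is on the correction alone, not on the reaction energy's own accuracy. Worked on this step, the rule by the count of molecules gives 24.3 kcal/mol; computed: 22.7 kcal/mol; 1.6 kcal/mol apart, outside the count's margin of 1.4 kcal/mol. The class's rule yields 28.1 kcal/mol less 5.2 kcal/mol, that is 22.9 kcal/mol, and leaves 0.2 kcal/mol to the computed 22.7 kcal/mol: inside the class's margin of 0.4 kcal/mol; the nearer estimate is the class's.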